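How high is the climb that carries this sulfenic acid onto this alkyne? I write the step out: `COC(=O)c1ccc([C:8]#[CH:3])cc1.C[S:5][OH:7]>>COC(=O)c1ccc([C:8](=[CH2:3])[S@@:5](C)=[O:7])cc1`. The step drawn here, read from left to right, is a syn addition of a sulfenic acid to an alkyne over five centres, giving the vinyl sulfoxide. Partner A is `[CH:3]#[C:8]c1ccc(C(=O)OC)cc1`, which bears C3 and C8, and partner B is `C[S:5][OH:7]`, which bears S5, O7 and H7.

I read the drawing now. C3 is the terminal alkyne carbon and carries one hydrogen. C8 carries the ring, and the ring carries the ester group. S5 carries a methyl group and O7, and O7 carries H7. On the right, the former H7 is bonded to C3, S5 is bonded to C8, and O7 stays on S5. Now the list: C3-H7 forms, C8-S5 forms, O7-H7 breaks. C3-C8 is drawn triple on the left and double on the right, and S5-O7 is drawn single on the left and double on the right. Do these bonds change in one go, or one after the other? And how far has each come at the saddle point?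

I need a yardstick for that. By bond order is meant the Wiberg bond order in the IAO basis, by charge the IAO charge, at B3LYP-D3(BJ)/def2-SVP. I go to the transition state, where the optimised structure has C3-H7 at 1.45 Å and C8-S5 at 2.40 Å and O7-H7 at 1.16 Å at the transition state. Next, the progress. The three forming and breaking bonds have made 39% of their change in bond order on average. This is an early transition state. The step has a synchronicity of 0.96 at the transition state. As for the course of the path, along the path the bonds change in one stage, and along the path O7-H7 and C3-H7 change together.

Which bonds carry the motion across the saddle point? I find a single imaginary frequency of 844i cm-1. Of the stretching of the three forming and breaking bonds in the imaginary mode, C3-H7 makes up 55%. Of the stretching of the three forming and breaking bonds in the imaginary mode, O7-H7 makes up 44%.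

Which partner gives electrons? Partner B has given up 0.18 e of charge at the transition state, and partner A has taken up 0.18 e of charge at the transition state. I check one atom on each side. On partner B I find S5 with a charge of 0.32 e at the reactant end of the path and S5 with a charge of 0.62 e at the transition state. On partner A I find C3 with a charge of -0.21 e at the reactant end of the path and C3 with a charge of -0.34 e at the transition state.

Now the price. Unless something else is named, an energy here is an electronic energy at ωB97M-V/def2-TZVP on geometries from B3LYP-D3(BJ)/def2-SVP in the gas phase and a barrier is counted from the complex of the two partners. The calculation gives a barrier that comes to 19.2 kcal/mol above the complex of the two partners, in electronic energy at ωB97M-V/def2-TZVP//B3LYP-D3(BJ)/def2-SVP in the gas phase. What does it cost to bend each partner into shape? The 18.5 kcal/mol of electronic energy to distort partner A, the 18.2 kcal/mol of electronic energy to distort partner B and the electronic interaction energy of -30.6 kcal/mol between them add up to the barrier of 6.1 kcal/mol in electronic energy above the separated molecules at B3LYP-D3(BJ)/def2-SVP in the gas phase. Where does the step end? I close with a reaction energy of -24.6 kcal/mol between the minima at the two ends of the path, in electronic energy at ωB97M-V/def2-TZVP//B3LYP-D3(BJ)/def2-SVP in the gas phase.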